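`C/[N+:7]([O-:4])=[CH:6]/C1CC1.N#C[C:3](C#N)=[CH2:9]`

Start with the bonds that have to change. C6 and O4 of `C/[N+:7]([O-:4])=[CH:6]/C1CC1` each need a new bond to carbon, and the two carbons on offer are C3 and C9 of `N#C[C:3](C#N)=[CH2:9]`. C6-N7 drops to a single bond and C3-C9 drops to a single bond, whichever way the molecules meet. C3 carries the two cyano groups and C9 is the methylene end. What can you pair with what? There are two ways. On the substituted carbon at carbon path, C6-C3 forms and O4-C9 forms: `C/[N+:7]([O-:4])=[CH:6]/C1CC1.N#C[C:3](C#N)=[CH2:9]>>C[N:7]1[O:4][CH2:9][C:3](C#N)(C#N)[C@@H:6]1C1CC1`. On the substituted carbon at oxygen path, C6-C9 forms and O4-C3 forms: `C/[N+:7]([O-:4])=[CH:6]/C1CC1.N#C[C:3](C#N)=[CH2:9]>>C[N:7]1[O:4][C:3](C#N)(C#N)[CH2:9][C@H:6]1C1CC1`. Each product holds a five-membered ring of N7, O4, C3, C9 and C6, with the methyl group on N7 and the cyclopropyl group on C6. What differs is the neighbour of O4: C9 in `C[N:7]1[O:4][CH2:9][C:3](C#N)(C#N)[C@@H:6]1C1CC1`, C3 in `CN1OC(C#N)(C#N)C[C@H]1C1CC1`.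

So two questions stand open. How far along is each path at its transition state? And how high is each barrier from the same starting molecules?

You need one convention for the first question: bond orders are Wiberg bond orders in the IAO basis and charges are IAO charges, at B3LYP-D3(BJ)/def2-SVP. Take the substituted carbon at carbon path. The transition state of the substituted carbon at carbon path is central, and the two forming bonds have made 48% of their change in bond order on average at the transition state of the substituted carbon at carbon path. Which of the two new bonds has come further here? At the transition state of the substituted carbon at carbon path, C6-C3 is less advanced than O4-C9. Now walk along the substituted carbon at oxygen path. The transition state of the substituted carbon at oxygen path is early, and the two forming bonds have made 35% of their change in bond order on average at the transition state of the substituted carbon at oxygen path. Which new bond has come further on this path? C6-C9 is further along than O4-C3 at the transition state of the substituted carbon at oxygen path.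

How high are the barriers? For these, barriers are counted from the separated molecules; unless something else is named they are given in electronic energy, in the gas phase, at ωB97M-V/def2-TZVP//B3LYP-D3(BJ)/def2-SVP. In the calculation, from the substituted carbon at oxygen path to the substituted carbon at carbon path the barrier in electronic energy above the separated molecules at ωB97M-V/def2-TZVP//B3LYP-D3(BJ)/def2-SVP in the gas phase goes down by 8.9 kcal/mol, from 5.0 kcal/mol to -3.9 kcal/mol. The verdict on the two orientations: the substituted carbon at carbon path is favoured over the substituted carbon at oxygen path, of the paths computed.

Where do the two transition states part? How evenly do the new bonds grow on each path? The synchronicity at the transition state of the substituted carbon at carbon path, 0.48, is smaller than that at the transition state of the substituted carbon at oxygen path, 0.57. What about the two products? The reaction energy in electronic energy between the separate, relaxed molecules of the two sides at ωB97M-V/def2-TZVP//B3LYP-D3(BJ)/def2-SVP in the gas phase on the substituted carbon at oxygen path, -27.9 kcal/mol, is higher than that on the substituted carbon at carbon path, -32.3 kcal/mol. One more view of the same saddle points: the barrier in electronic energy above the separated molecules at B3LYP-D3(BJ)/def2-SVP in the gas phase on the substituted carbon at oxygen path, -1.7 kcal/mol, is higher than that on the substituted carbon at carbon path, -6.7 kcal/mol.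

Now the charges, beginning with C6, the atom that gains a carbon neighbour on both paths. The charge on C6 at the transition state of the substituted carbon at carbon path, 0.05 e, is more positive than that at the transition state of the substituted carbon at oxygen path, -0.03 e. The partner of C6 is C3 with a charge of -0.24 e at the transition state of the substituted carbon at carbon path, and on the rival path it is C9 with a charge of -0.25 e at the transition state of the substituted carbon at oxygen path. The partner of O4 is C9 with a charge of -0.08 e at the transition state of the substituted carbon at carbon path, and on the rival path it is C3 with a charge of -0.09 e at the transition state of the substituted carbon at oxygen path. Then to O4: the charge on O4 at the transition state of the substituted carbon at oxygen path, -0.37 e, is more negative than that at the transition state of the substituted carbon at carbon path, -0.33 e. Does the charge on O4 go along with the barrier in this pair? In this pair the lower barrier in electronic energy above the separated molecules at ωB97M-V/def2-TZVP//B3LYP-D3(BJ)/def2-SVP in the gas phase goes with the less negative charge on O4 at the transition state.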